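`C/[N+:2]([O-:4])=[CH:5]/c1ccccc1Cl.C[C:3]#[C:9]CC#N`

We have two bonds to make at this board, C5-C3 and O4-C9, in the step as drawn: `C/[N+:2]([O-:4])=[CH:5]/c1ccccc1Cl.C[C:3]#[C:9]CC#N>>C[N:2]1[O:4][C:9](CC#N)=[C:3](C)[C@@H:5]1c1ccccc1Cl`. We have no bond to break outright. C5-N2 drops to a single bond, and C3-C9 goes from a triple bond to a double bond. The step drawn here, read from left to right, is a 1,3-dipolar cycloaddition of a nitrone to an alkyne.

Let us walk round the two molecules on the left. N2 bears a methyl group and the formal positive charge, O4 is bonded to N2 and bears the formal negative charge, and C5 bears one hydrogen and the chlorophenyl ring. N2 is joined to C5 by the double bond. In the other molecule C3 and C9 share the triple bond; C3 bears a methyl group, and C9 bears a methylene group that carries the cyano group. Following the new connections round, we go from N2 to O4, on to C9, on to C3, on to C5 and back to N2, so the drawn product holds a ring of five atoms. C5 carries four different groups there.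

We now follow the path from the reactant end toward the product end, with the conventions on the board. For every number ahead, unless the sentence names something else, read every energy as electronic energy at B3LYP-D3(BJ)/def2-SVP in the gas phase and every barrier as measured from the complex of the two partners. For the bonds, bond orders are Wiberg bond orders in the IAO basis.

Our eyes go to C5-C3 and O4-C9, and at 25% of the stretch of the path in which the bonds change, the electronic energy at B3LYP-D3(BJ)/def2-SVP in the gas phase is 19.9 kcal/mol above the complex of the two partners, with C5-C3 at 2.45 Å (bond order 0.15), O4-C9 at 2.20 Å (0.17).

Where does the transition state lie, and how far have the bond changes come there? 43% of the stretch of the path in which the bonds change lies before the transition state. Judged by how far the bond changes have come at the transition state, 34% on average (under 40% early, over 60% late), the transition state is early; the per cent of the stretch says where it lies on the way, which is another measure.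

How high is the barrier there? The calculation gives a 23.3 kcal/mol barrier at B3LYP-D3(BJ)/def2-SVP in the gas phase, in electronic energy, above the complex of the two partners. Alongside it stands a 24.7 kcal/mol barrier at ωB97M-V/def2-TZVP//B3LYP-D3(BJ)/def2-SVP in the gas phase, in electronic energy, above the complex of the two partners. The path runs in one stage.

Then we look at the same two distances again, C5-C3 and O4-C9, and at 74% of the stretch of the path in which the bonds change, the electronic energy at B3LYP-D3(BJ)/def2-SVP in the gas phase is 6.1 kcal/mol above the complex of the two partners, with C5-C3 at 1.87 Å (bond order 0.73), O4-C9 at 1.69 Å (0.75).

The point at 74% of that stretch is not the path's end: its energy stands 37.5 kcal/mol above the minimum at the product end of the path. For the whole step the calculation gives a reaction energy of -31.4 kcal/mol at B3LYP-D3(BJ)/def2-SVP in the gas phase, in electronic energy, between the minima at the two ends of the path.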